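`CCC[C:7]1=[C:9](C)[CH2:4][C:2](=[O:6])[CH2:8]1>>CCC[C:7]([C:9](C)=[CH2:4])=[CH2:8].[C-:2]#[O+:6]`

`CCOC(=O)[C:7]1=[C:9](C)[CH2:4][C:2](=[O:6])[CH2:8]1>>CCOC(=O)[C:7]([C:9](C)=[CH2:4])=[CH2:8].[C-:2]#[O+:6]`

Taken from left to right as drawn, the one reaction is a cheletropic loss of carbon monoxide from a cyclic ketone to a diene and so is the other.

The propyl member and the ethoxycarbonyl member have the same kind of left-hand side: one molecule with a five-membered ring of C2, C4, C9, C7 and C8, in which C2 is the ketone carbon bearing O6. Each right-hand side holds two separate molecules, carbon monoxide, made up of C2 and O6, and an open-chain diene with the carbon sequence C4, C9, C7, C8. The bonds C4-C2 and C8-C2 are gone on the right-hand side, and no ring remains. C4-C9 rises to a double bond, and so does C7-C8. C9-C7 drops to a single bond. C2-O6 rises to a triple bond. The one group that is changed stands on C7: a propyl group in the propyl member, an ethoxycarbonyl group in the ethoxycarbonyl member. On the left-hand side, C7 is a ring atom whose own bonds change, and it is bonded to C8, which in turn is bonded to C2. On the right-hand side the group is on C7 again, an inner carbon of the diene, bonded to C9 and C8.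

Which member has the lower, that is the more negative, reaction energy is said only for differences above 1.0 kcal/mol; gas phase and electronic energy are common to the four reaction energies; the structures of reactants and products were optimised once, at B3LYP-D3(BJ)/def2-SVP, and both levels use them; right-hand side less left-hand side, taken between the separate, relaxed molecules of the two sides: that is either member's reaction energy.

At M06-2X/def2-TZVP the reaction energy of the propyl member is 25.3 kcal/mol and that of the ethoxycarbonyl member 28.5 kcal/mol; the difference comes to 3.2 kcal/mol, and the lower value belongs to the propyl member.

The propyl member has a reaction energy of 27.0 kcal/mol at ωB97M-V/def2-TZVP, the ethoxycarbonyl member one of 30.4 kcal/mol: the propyl member is lower in reaction energy by 3.4 kcal/mol.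

The difference, the ethoxycarbonyl member's reaction energy less the propyl member's, is itself a reaction energy: that of a formal exchange, the ethoxycarbonyl member's reaction run forwards and the propyl member's run backwards.

From M06-2X/def2-TZVP to ωB97M-V/def2-TZVP, +1.7 kcal/mol is the shift of the propyl member's reaction energy and +1.9 kcal/mol that of the ethoxycarbonyl member's; with its sign, the difference is +3.2 kcal/mol before and +3.4 kcal/mol after the change, 0.2 kcal/mol apart.

For 320 pairs from 264 reactions of the class, signs aside, the median is 1.8 kcal/mol for a reaction energy's shift and 0.3 kcal/mol for a difference's change, and 0.5 kcal/mol bounds the change in eight pairs out of ten; a lower member can be named at M06-2X/def2-TZVP in 173 pairs: at ωB97M-V/def2-TZVP the same member is lower in 154, the other in none, and the call is too close in 19; that count includes this pair.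

For one more pair from the class, no correction is applied: the difference at M06-2X/def2-TZVP is taken over at ωB97M-V/def2-TZVP, and eight times out of ten that misses by 0.5 kcal/mol or less; the lower member stays the lower in 154 of 173 pairs that can be ranked; one reaction energy alone shifts by 1.8 kcal/mol in the median, at least double the 0.3 kcal/mol of a difference; the 0.5 kcal/mol reflects how the differences scatter, not how accurate either level is.

The rule, applied to this pair, misses by 0.2 kcal/mol, within the 0.5 kcal/mol allowed; at M06-2X/def2-TZVP as at ωB97M-V/def2-TZVP, the lower reaction energy belongs to the propyl member.

How often such an estimate holds was counted on some computed cases of the class; for further cases it may hold less often.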